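How high is the barrier for this rearrangement, and how far does the number differ from one level of theory to another?

Let's begin with the drawing: `O=[N+]([O-])c1ccc(/[CH:9]=[CH:2]/[CH2:6][O:8][CH:4]=[CH2:3])cc1>>O=[N+]([O-])c1ccc([C@@H:9]([CH2:3][CH:4]=[O:8])[CH:2]=[CH2:6])cc1`. C9 carries a benzene ring with a nitro group opposite the point of attachment, and C9 is double-bonded to C2. C2 is joined to C6, a methylene group that carries O8. O8 is bonded to C4, and C4 is double-bonded to C3, a methylene end with no substituent.

Comparing the two sides, C3-C9 forms and O8-C6 breaks. C4-O8 rises to a double bond and C6-C2 rises to a double bond. C3-C4 drops to a single bond and C2-C9 drops to a single bond.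

The step drawn here, read from left to right, is a Claisen-type [3,3]-sigmatropic rearrangement of an allyl vinyl or allyl aryl ether, sulfide or amine.

At the saddle point, the reacting atoms form a ring of six atoms, in a boat shape. The saddle point and the minima on both sides were optimised at B3LYP-D3(BJ)/def2-SVP in the gas phase. Every other level here is a single point on those geometries. So two questions are open: how high is the barrier at each level, and how far apart are the numbers?

Unless something else is named, barriers are counted from the reactant at its lowest located minimum and given in electronic energy, in the gas phase, at B3LYP-D3(BJ)/def2-SVP. The saddle point as optimised comes with a barrier that comes to 32.2 kcal/mol above the reactant at its lowest located minimum, in electronic energy at B3LYP-D3(BJ)/def2-SVP in the gas phase. Let's take the levels that share a basis set next, and then the two with basis sets of their own. The first single point gives a barrier that comes to 36.2 kcal/mol above the reactant at its lowest located minimum, in electronic energy at B3LYP/def2-SVP//B3LYP-D3(BJ)/def2-SVP in the gas phase. The second yields a barrier that comes to 36.2 kcal/mol above the reactant at its lowest located minimum, in electronic energy at PBE0-D3(BJ)/def2-SVP//B3LYP-D3(BJ)/def2-SVP in the gas phase. The third brings a barrier that comes to 39.3 kcal/mol above the reactant at its lowest located minimum, in electronic energy at M06-2X/6-311+G(d,p)//B3LYP-D3(BJ)/def2-SVP in the gas phase. The fourth gives a barrier that comes to 38.3 kcal/mol above the reactant at its lowest located minimum, in electronic energy at ωB97X-D/def2-TZVP//B3LYP-D3(BJ)/def2-SVP in the gas phase.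

Now the reaction energies, taken in the same order. The optimised minima come with a -11.8 kcal/mol reaction energy between the reactant and the product, each at its lowest located minimum, in electronic energy at B3LYP-D3(BJ)/def2-SVP in the gas phase. Single points on those minima give a -8.3 kcal/mol reaction energy between the reactant and the product, each at its lowest located minimum, in electronic energy at B3LYP/def2-SVP//B3LYP-D3(BJ)/def2-SVP in the gas phase and a -13.0 kcal/mol reaction energy between the reactant and the product, each at its lowest located minimum, in electronic energy at PBE0-D3(BJ)/def2-SVP//B3LYP-D3(BJ)/def2-SVP in the gas phase. The remaining two give a -13.3 kcal/mol reaction energy between the reactant and the product, each at its lowest located minimum, in electronic energy at M06-2X/6-311+G(d,p)//B3LYP-D3(BJ)/def2-SVP in the gas phase and a -14.2 kcal/mol reaction energy between the reactant and the product, each at its lowest located minimum, in electronic energy at ωB97X-D/def2-TZVP//B3LYP-D3(BJ)/def2-SVP in the gas phase.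

Back to the barrier: how far does each level differ from the geometry's own? With B3LYP-D3(BJ)/def2-SVP as the reference, B3LYP/def2-SVP//B3LYP-D3(BJ)/def2-SVP gives a barrier, counted from the reactant at its lowest located minimum, that is 4.0 kcal/mol higher, in electronic energy in the gas phase. For the next one, with B3LYP-D3(BJ)/def2-SVP as the reference, PBE0-D3(BJ)/def2-SVP//B3LYP-D3(BJ)/def2-SVP gives a barrier, counted from the reactant at its lowest located minimum, that is 4.0 kcal/mol higher, in electronic energy in the gas phase. Turning to the levels with basis sets of their own, with B3LYP-D3(BJ)/def2-SVP as the reference, M06-2X/6-311+G(d,p)//B3LYP-D3(BJ)/def2-SVP gives a barrier, counted from the reactant at its lowest located minimum, that is 7.1 kcal/mol higher, in electronic energy in the gas phase. Finally, with B3LYP-D3(BJ)/def2-SVP as the reference, ωB97X-D/def2-TZVP//B3LYP-D3(BJ)/def2-SVP gives a barrier, counted from the reactant at its lowest located minimum, that is 6.1 kcal/mol higher, in electronic energy in the gas phase.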